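The drawn reaction is `n1c2c(cnc1Nc1ccc(cc1)OC)ncc(=O)n2-c1ccc(OC(=O)[CH:1]=[CH2:8])cc1.C1CCCCC1[C:3]#[N+:6][O-:5]>>c1(Nc2nc3c(cn2)ncc(=O)n3-c2ccc(cc2)OC(=O)[C@H:1]2[CH2:8][C:3](C3CCCCC3)=[N:6][O:5]2)ccc(cc1)OC`. The drawing shows a cycloaddition of a nitrile oxide to a terminal alkene. The substrate carries its alkene as an acrylate ester on a phenyl ring. The other end of that phenyl ring sits on a ring nitrogen of a fused heterocycle, which also bears a methoxyphenylamino group. All of that part is drawn the same on both sides. The reacting carbons are C1 and C8: C8 is the terminal methylene end, and C1 bears the ester group. In the nitrile oxide, C3 carries the cyclohexyl ring and is joined to N6, which is joined to O5; the drawing puts a formal plus charge on N6 and a formal minus charge on O5. Two bonds form, C8-C3 and C1-O5. C8-C1 turns into a single bond, and C3-N6 is drawn triple in the reactant and double in the product. The new ring of the product has five atoms, one of them oxygen and one nitrogen.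

The forecaster was given the drawings, the changing bonds, the method and what was asked, but no number. The forecaster reasoned that the aryl ester should lower the barrier a little. The forecaster expected the large heteroaromatic part of the substrate to hold the nitrile oxide in a fairly stable arrangement. It reasoned that some of those contacts must be given up at the transition state, which would add to the barrier. On the two distances, the forecaster thought that the open terminal carbon C8 should carry the largest orbital coefficient. It reasoned that bonding between C8 and C3 should run ahead of bonding at C1. It argued that three things should hold back the carbon-oxygen bond: the contracted orbital of oxygen, the bending that the nitrile oxide would need, and the more substituted C1. The forecaster expected C8-C3 to be the shorter distance at the transition state and C1-O5 the longer one.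

A neural network potential named OrbMol v2 yielded both geometries and energies. The potential mimics ωB97M-V/def2-TZVPD. A small network taught on similar steps at the potential's target DFT level corrected both geometries and energies. The measure is gas-phase electronic energy, from the complex of the two partners. The calculation returns a barrier of 16.1 kcal/mol. The blind forecast of 15.0 kcal/mol for the barrier turned out 1.1 kcal/mol too low. The step as a whole shows a reaction energy of -37.9 kcal/mol between the minima at either end. The start is one located arrangement of the partners, in one conformer, which need not be the lowest.

Now to the bonds themselves. Wiberg bond orders and charges were taken from GFN2-xTB. The two new bonds appear as C8-C3 with a bond order of 0.30 in the transition state and C1-O5 with a bond order of 0.19. Of the bonds present in the reactants, the saddle point has C8-C1 with a bond order of 1.63, C3-N6 with a bond order of 2.08 and N6-O5 with a bond order of 1.39.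

For the distances, the product gives the reference: it has C8-C3 of length 1.51 Å in the path's last minimum and a C1-O5 distance of 1.44 Å in the path's last minimum. The computed saddle point shows C8-C3 measuring 2.11 Å. The guess of 2.20 Å for C8-C3 was 0.09 Å too long. For the carbon-oxygen bond, the same structure has C1-O5 of length 2.28 Å in the transition structure. The guess of 2.48 Å for C1-O5 was 0.20 Å too long.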